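We start from the drawing on the board, `COC[C@@]1(C)C[C@H:5]2[CH:6]=[CH:4][C@@H:1]1[C:3](=O)[O:9]2>>O=[C:3]=[O:9].COC[C@@]1(C)C[CH:5]=[CH:6][CH:4]=[CH:1]1`. C1 has three carbon neighbours: C3, which carries the carbonyl oxygen, the alkene carbon C4, and the quaternary carbon that bears a methyl and a methoxymethyl group. C5 has O9, the alkene carbon C6 and a methylene group as its neighbours. C1 and C5 are the bridgeheads, and each carries a hydrogen. C3 and O9 form one bridge between them. C4 and C6 form another, with the double bond between those two atoms. The quaternary carbon and the methylene form a third.

As drawn, from left to right, this step is a retro-Diels-Alder loss of carbon dioxide from the bicyclic adduct of a 2-pyrone and an alkene.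

Reading across the arrow, C1-C3 breaks and C5-O9 breaks. O9-C3 rises to a double bond, and that unit leaves as carbon dioxide. In the ring, C1-C4 rises to a double bond, C6-C5 rises to a double bond, and C4-C6 drops to a single bond. The all-carbon ring of the drawing has six atoms, and it remains as a ring with two double bonds.

How high is the saddle point that carries all these changes? From which point do we count it? And what becomes of the number on the same structures at other levels?

One convention for the board: what follows is electronic energy at ωB97M-V/def2-TZVP on geometries from B3LYP-D3(BJ)/def2-SVP in the gas phase wherever nothing else is named, with each barrier counted from the reactant at its lowest located minimum. For this saddle point the calculation finds a barrier of 38.3 kcal/mol in electronic energy above the reactant at its lowest located minimum at ωB97M-V/def2-TZVP//B3LYP-D3(BJ)/def2-SVP in the gas phase. That is one starting point. The end of the path offers another, and the saddle point then stands at a barrier of 37.6 kcal/mol in electronic energy above the minimum at the reactant end of the path at ωB97M-V/def2-TZVP//B3LYP-D3(BJ)/def2-SVP in the gas phase.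

Now we turn to the level of theory. Level after level on the same structures (the saddle point and the minima on both sides, from B3LYP-D3(BJ)/def2-SVP), the barrier in electronic energy above the reactant at its lowest located minimum in the gas phase reads 31.4 kcal/mol at B3LYP-D3(BJ)/def2-SVP, 31.1 kcal/mol at B3LYP/6-31G(d), 36.6 kcal/mol at PBE0-D3(BJ)/def2-SVP, 35.1 kcal/mol at PBE0-D3(BJ)/def2-TZVP and 38.3 kcal/mol at ωB97M-V/def2-TZVP. Taking the shifts one at a time, set against B3LYP-D3(BJ)/def2-SVP, B3LYP/6-31G(d)//B3LYP-D3(BJ)/def2-SVP moves the barrier, counted from the reactant at its lowest located minimum, by 0.3 kcal/mol, which counts as about the same, both in electronic energy in the gas phase. On the next line of the board, set against B3LYP-D3(BJ)/def2-SVP, PBE0-D3(BJ)/def2-SVP//B3LYP-D3(BJ)/def2-SVP raises the barrier, counted from the reactant at its lowest located minimum, by 5.2 kcal/mol, both in electronic energy in the gas phase. And on the line below, set against B3LYP-D3(BJ)/def2-SVP, PBE0-D3(BJ)/def2-TZVP//B3LYP-D3(BJ)/def2-SVP raises the barrier, counted from the reactant at its lowest located minimum, by 3.7 kcal/mol, both in electronic energy in the gas phase.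

Where does the step lead? The path ends with a reaction energy of -8.2 kcal/mol in electronic energy between the minima at the two ends of the path at B3LYP-D3(BJ)/def2-SVP in the gas phase. We also note a reaction energy of -4.9 kcal/mol in electronic energy between the minima at the two ends of the path at ωB97M-V/def2-TZVP//B3LYP-D3(BJ)/def2-SVP in the gas phase.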